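`CO[C:8]([CH:4]=[CH2:7])=[CH2:3].C[N:1]=[O:6]`

C3-N1 and C7-O6 are the two new bonds to be made, and neither partner loses an atom on the way. Of the bonds already there, C3-C8 and C4-C7 each drop to a single bond, N1-O6 drops to a single bond as well, and C8-C4 rises to a double bond. Written with atom labels, the reaction is `CO[C:8]([CH:4]=[CH2:7])=[CH2:3].C[N:1]=[O:6]>>CO[C:8]1=[CH:4][CH2:7][O:6][N:1](C)[CH2:3]1`.

The carbon partner is the diene `[CH2:7]=[CH:4][C:8](=[CH2:3])OC`, a four-carbon chain with its atoms in the order C3, C8, C4, C7. C3 and C7 are its two methylene ends. C4 is an inner carbon with one hydrogen, and C8 is the other inner carbon, which carries a methoxy group through the oxygen of that group. The methoxy group therefore sits on the atom next to C3, and two bonds along from C7. The other partner is `C[N:1]=[O:6]`, nitrosomethane: N1 carries a methyl group and is double-bonded to O6, and O6 has no other neighbour. Neither molecule carries a formal charge. The nitrogen goes to the methylene end beside the methoxy-bearing carbon, and the oxygen goes to the methylene end beside C4. At the transition state the reacting atoms form a ring of six atoms, and the approach is exo.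

The product is `CO[C:8]1=[CH:4][CH2:7][O:6][N:1](C)[CH2:3]1`, a six-membered ring that runs C8, C4, C7, O6, N1, C3 and back to C8. Nitrogen and oxygen stand side by side in it. The methyl group stays on N1, whose three neighbours are now the methyl carbon, C3 and O6. The methoxy group stays on C8, at one end of the single ring double bond, and C4, with its hydrogen, is the other end. C3 remains a methylene group, between N1 and C8, and C7 remains one, between O6 and C4.

This reaction's class has a card, which rests on 54 reactions of our own computing; each is, as drawn, a hetero-Diels-Alder reaction of a diene with a heterodienophile, and has a path that joins its two ends; all of them are computed here along the path that takes the exo approach, form pairings other than those of a cyclopentadiene, a furan, butadiene or a 1-substituted open-chain diene with an aliphatic aldehyde, and have 7 to 10 non-hydrogen atoms in all. A barrier counts from the separated molecules; all energies are electronic, at ωB97M-V/def2-TZVP//B3LYP-D3(BJ)/def2-SVP in the gas phase. From 19.9 kcal/mol to 29.4 kcal/mol run the middle eight tenths of the card's barriers; the median of all is 22.3 kcal/mol. With each member left out in turn, the median of the others misses its barrier by 2.8 kcal/mol on the mean and comes within two kcal/mol for 52% of them. Left out in its turn, this reaction is given 22.3 kcal/mol. Computed for this reaction itself, the barrier is 23.6 kcal/mol. That lies inside the span of the card's middle eight tenths. The estimate came out 1.3 kcal/mol too low, a miss smaller than the card's mean error of 2.8 kcal/mol. At the saddle point, for C3-N1 eight of ten of the card's reactions have 1.74 Å to 2.08 Å, the card estimates 1.95 Å, and the calculation gives 1.89 Å; for C7-O6 eight of ten of the card's reactions have 2.00 Å to 2.30 Å, the card estimates 2.19 Å, and the calculation gives 2.26 Å. As judged by how far its bonds have changed, the saddle point is central.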